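`Br[C@@H:8]1[CH2:5][CH:4]=[N:2]1>>Br/[CH:8]=[N:2]/[CH:4]=[CH2:5]`

`Fc1ccc([C@@H:8]2[CH2:5][CH:4]=[N:2]2)cc1>>Fc1ccc(/[CH:8]=[N:2]/[CH:4]=[CH2:5])cc1`

One class holds both reactions shown: taken from left to right as drawn, either one is a four-electron ring opening of a 1-azetine.

The single change between the two structures is the group on C8: a bromine atom in the bromo member, a 4-fluorophenyl ring in the 4-fluorophenyl member. The left-hand side of each reaction is a four-membered ring of C8, C5, C4 and N2, with a double bond between C4 and N2. The right-hand side is an open chain that runs from C8 through N2 and C4 to C5, and C5 is now a methylene end. In both reactions C5-C8 breaks, and that opens the ring. N2-C8 rises to a double bond. C5-C4 rises to a double bond. C4-N2 drops to a single bond. On each side the changed group sits directly on an atom whose bonds change: on the left on C8, the ring carbon bonded to N2 and C5, and on the right on C8, the chain end doubly bonded to N2. In the bromo member the bromine atom is itself bonded to C8. In the 4-fluorophenyl member one carbon of the benzene ring is bonded to C8, and the fluorine stands on the ring carbon opposite it, further off from the atoms whose bonds change.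

Two reaction energies within 1.0 kcal/mol of each other are too close to call; otherwise the more negative one is named as the lower; the reaction energies compared are electronic ones, for the gas phase; either member's reaction energy is a difference between the reactant and the product, each at its lowest located minimum: right-hand side less left-hand side; the four numbers rest on the structures optimised at B3LYP-D3(BJ)/def2-SVP.

The reaction energies at M06-2X/def2-TZVP are -6.8 kcal/mol (the bromo member) and -12.0 kcal/mol (the 4-fluorophenyl member); the 4-fluorophenyl member's reaction energy is the lower of the two, by 5.2 kcal/mol.

The bromo member has a reaction energy of -4.8 kcal/mol at ωB97M-V/def2-TZVP, the 4-fluorophenyl member one of -9.6 kcal/mol; the difference comes to 4.8 kcal/mol, and the lower value belongs to the 4-fluorophenyl member.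

On paper, the 4-fluorophenyl member's reaction forwards and the bromo member's backwards add up to an exchange, whose energy is the 4-fluorophenyl member's reaction energy less the bromo member's.

Putting ωB97M-V/def2-TZVP in place of M06-2X/def2-TZVP shifts the bromo member's reaction energy by +2.0 kcal/mol and the 4-fluorophenyl member's by +2.4 kcal/mol; the difference reads -5.2 kcal/mol at M06-2X/def2-TZVP and -4.8 kcal/mol at ωB97M-V/def2-TZVP and so changes by 0.4 kcal/mol.

For 399 pairs from 336 reactions of the class, signs aside, the median is 2.1 kcal/mol for a reaction energy's shift and 0.2 kcal/mol for a difference's change, and 0.6 kcal/mol bounds the change in eight pairs out of ten; for the 296 pairs that can be ranked at M06-2X/def2-TZVP, the ranking at ωB97M-V/def2-TZVP is the same in 273, reversed in none and too close to call in 23; this pair is part of that count.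

Looking ahead to the next pair of this class, take the difference at ωB97M-V/def2-TZVP to be its value at M06-2X/def2-TZVP: within 0.6 kcal/mol of that value eight times out of ten; in 273 of the 296 ranked pairs the lower member stays the same; single reaction energies are shifted at least twice as much, 2.1 kcal/mol against 0.2 kcal/mol in the median; the accuracy of either level is not what these counts test.

This pair: a change of 0.4 kcal/mol in the difference, within the 0.6 kcal/mol that covers eight pairs in ten; the 4-fluorophenyl member stays the lower member, at M06-2X/def2-TZVP and at ωB97M-V/def2-TZVP.

How often such an estimate holds was counted on some computed cases of the class; for further cases it may hold less often.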